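In `C[C:6](/[CH:4]=[C:1](/c1ccccn1)[CH:8]=[CH2:7])=[C:5]=O>>C[C:6]1=[CH:4][C:1](c2ccccn2)=[CH:8][CH2:7][C:5]1=O`, the ketene carbon C5 bears the oxygen and is double-bonded to C6, which carries a methyl group, and C7 is the methylene end of a vinyl group on C1. As drawn, from left to right, this step is a six-electron ring closure of a dienylketene to a cyclohexa-2,4-dienone. Between C5 and C7 runs the chain of C6, C4, C1 and C8. C4 and C8 each bear one hydrogen, and C1 bears a pyridine ring, joined through the ring carbon next to the nitrogen. The new single bond C5-C7 forms between the two ends of this chain. C5-C6 drops to a single bond, C4-C1 drops to a single bond, and C8-C7 drops to a single bond. C6-C4 rises to a double bond, and C1-C8 rises to a double bond. The product `C[C:6]1=[CH:4][C:1](c2ccccn2)=[CH:8][CH2:7][C:5]1=O` contains a new six-membered carbocycle, in which C5 is a ketone carbon bonded to C6 and C7, and C7 is a methylene group between C5 and C8. On geometries from B3LYP-D3(BJ)/def2-SVP throughout: electronic energies in the gas phase, with barriers from the minimum at the reactant end of the path. Between B3LYP-D3(BJ)/def2-SVP and B3LYP-D3(BJ)/def2-TZVP this step's barrier moves by +1.0 kcal/mol: from 5.9 kcal/mol to 6.9 kcal/mol. That move has a median of +1.0 kcal/mol in its class (62 steps computed alike) and runs from +0.8 kcal/mol to +1.2 kcal/mol in eight of ten: this step lies inside that span. For a next step computed alike expect the barrier at B3LYP-D3(BJ)/def2-TZVP within 0.2 kcal/mol of its barrier at B3LYP-D3(BJ)/def2-SVP plus the class's median: in the class itself that held for eight of ten or more of the steps. Taken as it is, this step's barrier at B3LYP-D3(BJ)/def2-SVP misses the one at B3LYP-D3(BJ)/def2-TZVP by 1.0 kcal/mol; once the median is added the distance is 0.0 kcal/mol (the sum: 6.9 kcal/mol): within the allowance. The 62 steps counted include this step.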